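Which groups sit at the reacting atoms of `C[N+:9](C)([C@@H:2](c1ccncc1)[CH:5]=[CH2:3])[O-:7]>>C[N:9](C)[O:7][CH2:3]/[CH:5]=[CH:2]\c1ccncc1`? On the left, C2 carries a hydrogen, N9, C5 and a pyridine ring bound through the ring carbon opposite the ring nitrogen. C5 shares a double bond with the methylene end C3. N9 bears two methyl groups and O7, with a positive formal charge on N9 and a negative one on O7. C2 is a stereocentre as drawn.

As drawn, from left to right, this step is a [2,3]-Meisenheimer rearrangement of an allylic amine oxide.

What is the molecule on the right? It is a neutral hydroxylamine ether with no formal charges: O7 links N9 to a three-carbon chain that ends in the pyridine ring.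

Which bonds are new, and which are gone? C3-O7 is the new bond, and C2-N9 is lost. C5-C2 rises to a double bond, and C3-C5 drops to a single bond.

What sits at the reacting atoms on the product side? C3 is a methylene bound to O7 and C5. C2 now carries a hydrogen and the pyridine ring beside its double bond to C5, and it has lost its stereocentre. The new double bond is drawn with C3 and the pyridine ring cis.

The geometries come from B3LYP-D3(BJ)/def2-SVP and stay the same at both levels; each reaction energy is taken between the reactant and the product, each at its lowest located minimum; all energies are electronic energies in the gas phase. At B3LYP-D3(BJ)/def2-SVP this step's reaction energy is -18.2 kcal/mol; at B3LYP-D3(BJ)/def2-TZVP it is -14.8 kcal/mol, a shift of +3.4 kcal/mol. In this class, with 91 steps counted, the median shift is +3.5 kcal/mol and eight of ten fall between +2.6 kcal/mol and +4.5 kcal/mol; this step is among those counted and lies inside that span. With a further step of this class in hand, its reaction energy at B3LYP-D3(BJ)/def2-SVP plus 3.5 kcal/mol stands for the one at B3LYP-D3(BJ)/def2-TZVP; 1.0 kcal/mol is the margin, as far as that span reaches from the median; the margin is on the shift between the two levels alone, not on how accurate either level is. For this step the rule yields -18.2 kcal/mol plus 3.5 kcal/mol, that is -14.7 kcal/mol, against -14.8 kcal/mol at B3LYP-D3(BJ)/def2-TZVP; the difference, 0.1 kcal/mol, is inside the margin; taken over unchanged, the value at B3LYP-D3(BJ)/def2-SVP would lie 3.4 kcal/mol from the one at B3LYP-D3(BJ)/def2-TZVP.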